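`CO[C@H:2]([CH2:9][CH:6]=[CH2:7])[C:4](F)=[CH2:3]`

Let us begin with what sits on the reacting atoms. C2 carries a methoxy group and a hydrogen. Its neighbour C4 carries a fluorine and is double-bonded to the methylene end C3. On its other side C2 is joined to the methylene carbon C9, and C9 leads to C6, which is double-bonded to the terminal carbon C7. We write the whole step on the board: `CO[C@H:2]([CH2:9][CH:6]=[CH2:7])[C:4](F)=[CH2:3]>>CO/[CH:2]=[C:4](/F)[CH2:3][CH2:7][CH:6]=[CH2:9]`. As drawn, from left to right, this step is a Cope rearrangement. Reading the drawing, the new bond C7-C3 forms and C9-C2 breaks. C6-C9 rises to a double bond and C2-C4 rises to a double bond, while C7-C6 drops to a single bond and C4-C3 drops to a single bond. In the product, the methoxy group and the fluorine stand on the two ends of the new C2-C4 double bond. At the transition state the reacting atoms form a ring of six atoms, and its shape is a boat.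

What would we look for from the structures alone? The forecaster reasoned that a boat should sit above a chair arrangement. It argued that the methoxy group on C2 should weaken C9-C2 and should ease the climb. The forecaster judged the fluorine on C4 to be close to neutral. For the far end of the step, the forecaster reasoned that moving the oxygen onto an alkene carbon should release energy, and that raising the alkene substitution should do the same. It concluded that the step should run downhill.

We need terms for the board: what follows is electronic energy at ωB97M-V/def2-TZVP on geometries from B3LYP-D3(BJ)/def2-SVP in the gas phase, with each barrier counted from the reactant at its lowest located minimum, wherever nothing else is named. Counted that way, the saddle point stands at a barrier of 46.2 kcal/mol at ωB97M-V/def2-TZVP//B3LYP-D3(BJ)/def2-SVP in the gas phase, in electronic energy, above the reactant at its lowest located minimum. On the height of the climb, the blind forecast of 38.0 kcal/mol for the barrier in electronic energy above the reactant at its lowest located minimum at ωB97M-V/def2-TZVP//B3LYP-D3(BJ)/def2-SVP in the gas phase was 8.2 kcal/mol too low.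

Now the zero. The minimum at the reactant end of the path is a starting point of its own, and from it we write down a barrier of 45.0 kcal/mol at ωB97M-V/def2-TZVP//B3LYP-D3(BJ)/def2-SVP in the gas phase, in electronic energy, above the minimum at the reactant end of the path.

Next we keep the structures and change the level. One set of structures, the saddle point and the minima on both sides as optimised at B3LYP-D3(BJ)/def2-SVP, gives a barrier in electronic energy above the reactant at its lowest located minimum in the gas phase of 38.8 kcal/mol at B3LYP-D3(BJ)/def2-SVP, 42.0 kcal/mol at B3LYP/6-31G(d), 40.6 kcal/mol at PBE0-D3(BJ)/def2-TZVP, 46.6 kcal/mol at ωB97X-D/def2-SVP and 46.2 kcal/mol at ωB97M-V/def2-TZVP. We set each shift against the geometry's own level. On our first line, in electronic energy in the gas phase, the change from B3LYP-D3(BJ)/def2-SVP to B3LYP/6-31G(d)//B3LYP-D3(BJ)/def2-SVP raises the barrier, counted from the reactant at its lowest located minimum, by 3.2 kcal/mol. On the second line of the board, in electronic energy in the gas phase, the change from B3LYP-D3(BJ)/def2-SVP to PBE0-D3(BJ)/def2-TZVP//B3LYP-D3(BJ)/def2-SVP raises the barrier, counted from the reactant at its lowest located minimum, by 1.8 kcal/mol. And on the third, in electronic energy in the gas phase, the change from B3LYP-D3(BJ)/def2-SVP to ωB97X-D/def2-SVP//B3LYP-D3(BJ)/def2-SVP raises the barrier, counted from the reactant at its lowest located minimum, by 7.8 kcal/mol.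

Where does the step lead? The path ends with a reaction energy of 2.4 kcal/mol at ωB97M-V/def2-TZVP//B3LYP-D3(BJ)/def2-SVP in the gas phase, in electronic energy, between the minima at the two ends of the path. Reactant and product show a reaction energy of 2.6 kcal/mol at ωB97M-V/def2-TZVP//B3LYP-D3(BJ)/def2-SVP in the gas phase, in electronic energy, between the reactant and the product, each at its lowest located minimum. The geometry's own level has a reaction energy of 0.9 kcal/mol at B3LYP-D3(BJ)/def2-SVP in the gas phase, in electronic energy, between the minima at the two ends of the path. The blind forecast of -7.0 kcal/mol for the reaction energy in electronic energy between the reactant and the product, each at its lowest located minimum at ωB97M-V/def2-TZVP//B3LYP-D3(BJ)/def2-SVP in the gas phase was 9.6 kcal/mol too low.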